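`C=CC[N:2]=[N+:7]=[N-:9].FC(F)C[C:3]#[CH:1]>>C=CC[n:2]1[n:7][n:9][cH:1][c:3]1CC(F)F`

`C=CC[N:2]=[N+:7]=[N-:9].FC(F)(F)OC[C:3]#[CH:1]>>C=CC[n:2]1[n:7][n:9][cH:1][c:3]1COC(F)(F)F`

The two reactions shown share their class: either one, taken from left to right as drawn, is a 1,3-dipolar cycloaddition of an azide to an alkyne.

One group is exchanged between the two structures: the difluoromethyl member has a difluoromethyl group where the trifluoromethoxy member has a trifluoromethoxy group. On the left-hand side of each reaction stand two molecules. One is allyl azide, common to both members, with the nitrogen chain N2, N7, N9 and the allyl group on N2. The other is a terminal alkyne, in which C1 bears hydrogen and C3 bears a methylene carbon. On the right-hand side stands one molecule, a triazole whose five-membered ring runs N2, N7, N9, C1, C3. The right-hand side has two bonds that the left-hand side lacks, N2-C3 and N9-C1, and these close the ring. The carbon-carbon triple bond and the cumulated double bonds of the azide are gone, and so are the formal charges on N7 and N9. The exchanged group stands on that methylene carbon on both sides, bound through carbon in the difluoromethyl member and through oxygen in the trifluoromethoxy member. The methylene carbon is attached to C3, so the group stands one atom removed from C3, on no atom whose bonds change.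

Two reaction energies within 1.0 kcal/mol of each other are too close to call; otherwise the more negative one is named as the lower; at neither level is a structure relaxed again: reactants and products stand as optimised at B3LYP-D3(BJ)/def2-SVP; one definition serves both members: right-hand side less left-hand side, taken between the separate, relaxed molecules of the two sides; the reaction energies compared are electronic ones, for the gas phase.

At M06-2X/def2-TZVP, -73.1 kcal/mol is computed as the reaction energy of the difluoromethyl member, -74.9 kcal/mol as that of the trifluoromethoxy member; the two differ by 1.8 kcal/mol, with the trifluoromethoxy member the lower.

At ωB97M-V/def2-TZVP the reaction energy of the difluoromethyl member is -76.4 kcal/mol and that of the trifluoromethoxy member -78.4 kcal/mol; the two differ by 2.0 kcal/mol, with the trifluoromethoxy member the lower.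

The difference, the trifluoromethoxy member's reaction energy less the difluoromethyl member's, is what a formal exchange would cost or give: the trifluoromethoxy member's reaction forwards together with the difluoromethyl member's backwards.

The difluoromethyl member's reaction energy shifts by -3.3 kcal/mol between M06-2X/def2-TZVP and ωB97M-V/def2-TZVP; the trifluoromethoxy member's shifts by -3.5 kcal/mol; with its sign, the difference is -1.8 kcal/mol before and -2.0 kcal/mol after the change, 0.2 kcal/mol apart.

In this class, where 697 pairs of 504 reactions are counted, 0.2 kcal/mol is the median size of a difference's change, 3.5 kcal/mol that of a reaction energy's shift; in eight pairs out of ten the change is 0.4 kcal/mol or less; 469 pairs can be ranked at M06-2X/def2-TZVP, and at ωB97M-V/def2-TZVP the ranking is unchanged in 432, reversed in none and lost, as too close, in 37; the pairs counted for the class include this pair.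

If a pair is a new one of this class, the difference at M06-2X/def2-TZVP serves as the estimate at ωB97M-V/def2-TZVP, to within 0.4 kcal/mol eight times out of ten; of the 469 ranked pairs the ranking survives in 432; one reaction energy alone shifts by 3.5 kcal/mol in the median, at least double the 0.2 kcal/mol of a difference; what is measured is the change of level, not the error of either level.

In this pair the difference changes by 0.2 kcal/mol, within the rule's 0.4 kcal/mol; the ranking is the same both times: the trifluoromethoxy member lies lower at M06-2X/def2-TZVP and at ωB97M-V/def2-TZVP.

How often such an estimate holds was counted on some computed cases of the class; for further cases it may hold less often.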